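Question: for the hydrogen shift `NC(=O)[C@H:5]1[CH:8]=[CH:6][CH:3]=[CH:1]1>>NC(=O)[C:5]1=[CH:8][CH:6]=[CH:3][CH2:1]1`, what would somebody who sees only the structures say about the barrier, the two bonds to the moving hydrogen and the position of the transition state, and what does the calculation say to each item?

The forecaster could see the two drawn structures, the list of bonds that change, the method and the s-trans label of the path. It could see no energy, no length, no bond order and no charge. The drawings themselves say this much. The reactant `NC(=O)[CH:5]1[CH:8]=[CH:6][CH:3]=[CH:1]1` is a five-membered carbon ring. C5 is its saturated carbon, and C5 carries both the amide group and H5. In the product `NC(=O)[C:5]1=[CH:8][CH:6]=[CH:3][CH2:1]1` the hydrogen stands on C1, the ring neighbour of C5 on the other side from C8. H5-C5 breaks and H5-C1 forms. C5-C8 rises to a double bond and C8-C6 drops to a single bond. C6-C3 rises to a double bond and C3-C1 drops to a single bond. C1 is the saturated ring carbon of the product, and the amide group then stands on a carbon of the diene.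

The forecaster pictured the hydrogen bridging the two ring carbons roughly evenly. Both partial bonds to hydrogen should then be stretched beyond an ordinary carbon-hydrogen bond. The forecaster reasoned that the amide carbonyl could conjugate with the ring diene in the product, and that this would make the product somewhat more stable than the reactant. From that it guessed the breaking bond to be a touch shorter than the forming one. The difference was expected to be small, and the guess for the position of the transition state was central. For the barrier, the forecaster mistakenly thought that a five-membered ring would force the hydrogen to span a fairly long gap (the gap is short, as C5 and C1 are directly bonded), and from that premise it expected the shift to be moderately demanding. The amide was expected to take something off that height, since it should stabilise the pi density developing at C5.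

Now the calculation, beginning with geometry. The breaking bond starts as H5-C5 at 1.10 Å at the reactant end of the path, and the optimised saddle point has H5-C5 at 1.29 Å at the transition state. On this bond, the forecast of 1.39 Å for H5-C5 was 0.10 Å too long, which counts as a hit. The forming bond appears at the same point as H5-C1 at 1.33 Å, and it ends as H5-C1 at 1.11 Å at the product end of the path. The blind forecast of 1.43 Å for H5-C1 at the transition state was 0.10 Å too long, which counts as a hit.

How far have the bonds come at that point? A convention is needed here: charges are IAO charges and bond orders are Wiberg bond orders in the IAO basis. The hydrogen is tied to the ring by a bond order of 0.45 for H5-C5 at the transition state and a bond order of 0.40 for H5-C1. Around the ring, the computed structure has a bond order of 1.30 for C5-C8, a bond order of 1.49 for C8-C6 and a bond order of 1.42 for C6-C3, and finally a bond order of 1.41 for C3-C1. Counted as progress, on average the two forming and breaking bonds stand at 47% of their change in bond order. As for where the saddle point lies, the blind forecast that the transition state would be central holds: the saddle point is central.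

The moving atom begins as H5 with a charge of 0.18 e at the reactant end of the path and is found as H5 with a charge of 0.28 e at the transition state.

What remains is the energy, with one convention ahead of it: unless something else is named, an energy here is an electronic energy at B3LYP-D3(BJ)/def2-SVP in the gas phase, and a barrier is counted from the minimum at the reactant end of the path. The path has a single stage. The two minima are linked by a reaction energy of -4.9 kcal/mol in electronic energy between the minima at the two ends of the path at B3LYP-D3(BJ)/def2-SVP in the gas phase. The climb to the saddle point is a barrier in electronic energy above the minimum at the reactant end of the path at B3LYP-D3(BJ)/def2-SVP in the gas phase that comes to 22.7 kcal/mol. Regarding that height, the blind forecast of 23.5 kcal/mol for the barrier in electronic energy above the minimum at the reactant end of the path at B3LYP-D3(BJ)/def2-SVP in the gas phase was 0.8 kcal/mol too high, which counts as a hit.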